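`N#Cc1ccc([C@:8]23O[C@H:1]([CH:9]=[CH:2]2)[C:3](C(F)(F)F)=[C:7]3C(F)(F)F)cc1`

Two bridgeheads, C1 and C8, define this bicycle, and an oxygen atom links them. C8 carries a cyanophenyl group, while C1 carries a hydrogen. Two bridges of two carbons each also span C1 and C8. C3 and C7 are joined by a double bond and each bears a trifluoromethyl group, with C3 on C1 and C7 on C8. C2 and C9 are joined by a double bond and each bears a hydrogen, with C9 on C1 and C2 on C8. The reaction as drawn is `N#Cc1ccc([C@:8]23O[C@H:1]([CH:9]=[CH:2]2)[C:3](C(F)(F)F)=[C:7]3C(F)(F)F)cc1>>N#Cc1ccc(-[c:8]2o[cH:1][c:3](C(F)(F)F)[c:7]2C(F)(F)F)cc1.[CH:2]#[CH:9]`. The step drawn here, read from left to right, is a retro-Diels-Alder loss of an alkyne from a 7-oxanorbornadiene to a furan. The bonds C8-C2 and C1-C9 break, and C2 and C9 leave as the alkyne, while C1, C3, C7, C8 and the oxygen atom remain in the furan ring.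

From these structures the forecaster reasoned that the gain of the furan ring would be partly offset by the poor stability of the departing alkyne, so the transition state should sit near the middle of the path. The forecaster argued that the aryl ring on C8 would delocalize partial radical or positive character at that bridgehead, so C8-C2 should lengthen earlier and C1-C9 should lag behind. Both bonds were expected to cleave at a single transition state with no intermediate in between. The forecaster pictured one continuous stage. The forecaster judged that expelling so poor a sink as the alkyne would push the barrier up, and that the forming furan ring and the benzylic-type stabilization at C8 would pull it down.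

For what follows, barriers are counted from the minimum at the reactant end of the path; unless something else is named they are given in electronic energy, in the gas phase, at B3LYP-D3(BJ)/def2-SVP. Likewise, the bond orders are of Wiberg's kind, in the IAO basis and the charges are IAO charges. For the bonds C8-C2 and C1-C9, the calculation finds that 2% into the stretch of the path in which the bonds change, the electronic energy at B3LYP-D3(BJ)/def2-SVP in the gas phase stands at 8.3 kcal/mol above the minimum at the reactant end of the path; C8-C2 is 1.69 Å long (bond order 0.88), C1-C9 is 1.58 Å long (0.93).

Where does the transition state lie? The transition state lies at 52% of the stretch of the path in which the bonds change. For this saddle point the calculation yields a barrier in electronic energy above the minimum at the reactant end of the path at ωB97M-V/def2-TZVP//B3LYP-D3(BJ)/def2-SVP in the gas phase that comes to 40.7 kcal/mol. The path itself carries a barrier in electronic energy above the minimum at the reactant end of the path at B3LYP-D3(BJ)/def2-SVP in the gas phase that comes to 34.7 kcal/mol. The blind forecast of 30.0 kcal/mol for the barrier in electronic energy above the minimum at the reactant end of the path at B3LYP-D3(BJ)/def2-SVP in the gas phase was 4.7 kcal/mol too low. In terms of the breaking bonds, the blind forecast that the transition state would be central holds: the two breaking bonds have made 58% of their change in bond order at the transition state, on average: by that measure (under 40% early, over 60% late) it is central; where it lies on the way, in per cent of the stretch, is another measure.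

Do C8-C2 and C1-C9 change together or one after the other? The blind forecast that C8-C2 would change before C1-C9 along the path has the numbers leaning for it: they put C8-C2 ahead, though not by enough on every measure for a firm call. The forecast that the path would run in one stage holds: along the path the bonds change in one stage.

Then, for C8-C2 and C1-C9 again, 96% into the stretch of the path in which the bonds change, the electronic energy at B3LYP-D3(BJ)/def2-SVP in the gas phase stands at 18.6 kcal/mol above the minimum at the reactant end of the path; C8-C2 is 2.58 Å long (bond order 0.05), C1-C9 is 2.51 Å long (0.07). At 96% of that stretch the path is not yet at its end: the energy there lies 11.8 kcal/mol above the minimum at the product end of the path. Last comes a reaction energy of 6.8 kcal/mol in electronic energy between the minima at the two ends of the path at B3LYP-D3(BJ)/def2-SVP in the gas phase.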